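What sits on and next to the reacting atoms can be read off the reaction as drawn: `[CH:4]#[N+:6][NH-:2].C[Si](C)(C)O[CH:8]=[CH2:3]>>C[Si](C)(C)O[C@H:8]1[CH:4]=[N:6][NH:2][CH2:3]1`. The step drawn here, read from left to right, is a 1,3-dipolar cycloaddition of a nitrile imine to an alkene. The nitrile imine `[CH:4]#[N+:6][NH-:2]` is a chain of three heavy atoms that carries two hydrogens and nothing else. C4 bears one hydrogen and is joined to N6 by a triple bond. N6 bears the formal positive charge and has no substituent of its own. N2 bears one hydrogen and the formal negative charge. The alkene `C[Si](C)(C)O[CH:8]=[CH2:3]` is a vinyl ether whose double bond joins C8 to C3. C8 bears one hydrogen and the oxygen of a trimethylsilyloxy group, and C3 is a methylene end with two hydrogens. The silicon, with its three methyl groups, stands one atom away from C8, and neither the carbon-oxygen bond at C8 nor the oxygen-silicon bond changes in the step. Two bonds form between the molecules: C4-C8 joins the carbon end of the nitrile imine to the oxygen-bearing carbon of the alkene, and N2-C3 joins its nitrogen end to the methylene end. Within the nitrile imine, C4-N6 drops to a double bond; within the alkene, C8-C3 drops to a single bond. The product `C[Si](C)(C)O[C@H:8]1[CH:4]=[N:6][NH:2][CH2:3]1` has a new ring of five atoms and carries neither formal charge. In it, C4 bears its hydrogen and C8, N2 keeps its hydrogen and bears C3, and C8, drawn with one configuration, keeps the trimethylsilyloxy group. Gas phase, electronic energies, barriers from the separated molecules; the geometries come from B3LYP-D3(BJ)/def2-SVP. This step's barrier is 6.9 kcal/mol at B3LYP-D3(BJ)/def2-SVP and 9.3 kcal/mol at B3LYP-D3(BJ)/def2-TZVP: it moves by +2.4 kcal/mol. The class's own record, 173 steps computed alike: a median move of +2.6 kcal/mol, eight of ten from +2.1 kcal/mol to +3.9 kcal/mol: this step lies inside that span. The barrier at B3LYP-D3(BJ)/def2-SVP with the class's median added came within 1.3 kcal/mol of the barrier at B3LYP-D3(BJ)/def2-TZVP in eight of ten or more of these steps: allow for as much on a next step of the class. This step's own sum, 9.5 kcal/mol, misses its barrier at B3LYP-D3(BJ)/def2-TZVP by 0.2 kcal/mol: within the allowance.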